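Both paths start from the same two molecules. I begin with those. One is `C[C:5](C)=[S+:6][O-:4]`: C5 carries two methyl groups and a double bond to S6, S6 carries O4, S6 bears the positive formal charge and O4 the negative one. The other is `C[Si](C)(C)[C:9]#[CH:2]`: C9 carries the trimethylsilyl group, C2 carries a hydrogen, and a triple bond joins them. Both paths tie C5 and O4 to the two alkyne carbons. The ring that closes has five atoms: C5, S6, O4, C2 and C9. In both, C5-S6 drops to a single bond and C2-C9 drops to a double bond.

The fork lies in which alkyne carbon goes where. Here is the substituted carbon at oxygen path: `C[C:5](C)=[S+:6][O-:4].C[Si](C)(C)[C:9]#[CH:2]>>C[Si](C)(C)[C:9]1=[CH:2][C:5](C)(C)[S:6][O:4]1`. C5-C2 forms and O4-C9 forms. The silyl-bearing C9 ends up bonded to O4 in `CC1(C)C=C([Si](C)(C)C)OS1`. Here is the substituted carbon at carbon path: `C[C:5](C)=[S+:6][O-:4].C[Si](C)(C)[C:9]#[CH:2]>>C[Si](C)(C)[C:9]1=[CH:2][O:4][S:6][C:5]1(C)C`. C5-C9 forms and O4-C2 forms, and the product is `CC1(C)SOC=C1[Si](C)(C)C`.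

I will talk of charges and bond orders. The charges are IAO charges and the bond orders are of Wiberg's kind, in the IAO basis, at B3LYP-D3(BJ)/def2-SVP. Three questions stay open. How far has each new bond come at its transition state? How high is each barrier? Where does the charge sit at each saddle point?

Now I move to the transition states, one ring of five reacting atoms on each path. The transition state is early in both paths. I take the substituted carbon at oxygen path. Which new bond has come further there? At the transition state of the substituted carbon at oxygen path, O4-C9 is less advanced than C5-C2. Same question for the substituted carbon at carbon path. At the transition state of the substituted carbon at carbon path, O4-C2 and C5-C9 are about equally far along.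

Energies come next. Unless something else is named, an energy here is an electronic energy at ωB97M-V/def2-TZVP on geometries from B3LYP-D3(BJ)/def2-SVP in the gas phase, and a barrier is counted from the separated molecules. In the calculation, from the substituted carbon at oxygen path to the substituted carbon at carbon path the barrier in electronic energy above the separated molecules at ωB97M-V/def2-TZVP//B3LYP-D3(BJ)/def2-SVP in the gas phase goes up by 2.2 kcal/mol, from 21.2 kcal/mol to 23.4 kcal/mol. On these barriers, the substituted carbon at oxygen path is favoured over the substituted carbon at carbon path, of the paths computed. I look at one more pair of barriers. The barrier in electronic energy above the separated molecules at B3LYP-D3(BJ)/def2-SVP in the gas phase on the substituted carbon at oxygen path, 9.8 kcal/mol, is lower than that on the substituted carbon at carbon path, 13.1 kcal/mol. And the products? The reaction energy in electronic energy between the separate, relaxed molecules of the two sides at ωB97M-V/def2-TZVP//B3LYP-D3(BJ)/def2-SVP in the gas phase on the substituted carbon at carbon path, -42.3 kcal/mol, is lower than that on the substituted carbon at oxygen path, -41.0 kcal/mol.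

What differs between the two saddle points? I start with what does not. The two paths are about the same in the mean share of their change in bond order that the two forming bonds have made and the charge on C5, all at the transition state. Now I turn to the differences, one at a time. The forming bonds come in this way: the synchronicity at the transition state of the substituted carbon at carbon path, 0.97, is larger than that at the transition state of the substituted carbon at oxygen path, 0.69. Then I read the alkyne carbons. The substituted carbon at oxygen path carries a charge of -0.21 e on C2 at the transition state of the substituted carbon at oxygen path and a charge of -0.24 e on C9. The substituted carbon at carbon path carries a charge of -0.41 e on C9 at the transition state of the substituted carbon at carbon path and a charge of -0.09 e on C2. That leaves the oxygen. The charge on O4 at the transition state of the substituted carbon at oxygen path, -0.74 e, is more negative than that at the transition state of the substituted carbon at carbon path, -0.69 e. Does the charge on O4 at the transition state go along with the barrier?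

In this pair the lower barrier in electronic energy above the separated molecules at ωB97M-V/def2-TZVP//B3LYP-D3(BJ)/def2-SVP in the gas phase goes with the more negative charge on O4 at the transition state.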